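Which groups stand on the reacting atoms of `CC(=O)[N-:5][N+:2](C)=[CH2:7].OC[C:1]#[CH:8]>>CC(=O)[N:5]1[N:2](C)[CH2:7][C:1](CO)=[CH:8]1`? In the first partner, `[CH2:7]=[N+:2](C)[N-:5]C(C)=O`, N5 bears an acetyl group and a formal negative charge. N5 is bonded to N2, which bears a methyl group and a formal positive charge. N2 is doubly bonded to C7, a methylene end with two hydrogens on it.

And the second partner, `[CH:8]#[C:1]CO`? Its reacting atoms are the two carbons of a triple bond. C1 bears a hydroxymethyl group, and C8, the terminal carbon, bears one hydrogen.

Which atoms join? The chain N5, N2, C7 has two ends, and the triple bond offers two carbons. As drawn, C7 bonds to C1 and N5 bonds to C8, so C7-C1 and N5-C8 form in the same step. N2 stays between N5 and C7 throughout.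

Which ring comes out of this? The product `CC(=O)[N:5]1[CH:8]=[C:1](CO)[CH2:7][N:2]1C` holds a five-membered ring of two nitrogens and three carbons, running N5, N2, C7, C1, C8 and back to N5.

What happens to the old multiple bonds? C7-N2 drops to a single bond. C1-C8, triple as drawn, stands as a double bond in the product, the one double bond of the ring. The formal charges on N5 and N2 are gone from the drawn product: N5 keeps the acetyl group, N2 keeps the methyl group, C1 keeps the hydroxymethyl group, and C7 is now the ring methylene between N2 and C1.

How high is the saddle point of this step? No structure was relaxed in a solvent: each number there rests on single points at the gas-phase geometries and is set against the gas phase; energies are electronic, at B3LYP-D3(BJ)/def2-SVP, the barrier counted from the complex of the two partners; 0.5 kcal/mol or less counts as about the same.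

The calculation finds for this step a barrier of 9.9 kcal/mol in the gas phase.

For acetonitrile, the conductor-like model raises the barrier by 0.8 kcal/mol; SMD raises it by 0.5 kcal/mol: the second counts as about the same as in the gas phase.

For toluene, the conductor-like model raises the barrier by 0.5 kcal/mol; SMD raises it by 0.4 kcal/mol: both count as about the same as in the gas phase.

Acetonitrile and toluene leave the barrier about where the other does, 0.3 kcal/mol apart, both in the conductor-like model.

Charges are IAO charges.

The labelled atoms are N5, N2 and C7 of the chain and C1 and C8 of the triple bond as drawn: at them C7-C1 and N5-C8 form, C7-N2 drops to a single bond, and C1-C8 goes from a triple to a double bond.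

Signs aside, the labelled atoms bear 0.18 e less charge at the transition state than at the reactant end of the path.

In every 100 steps computed alike whose labelled atoms bear over 0.10 e less charge, signs aside, at the transition state, acetonitrile in the conductor-like model lowers the barrier in 31, raises it in 33 and leaves it about the same in 36: this step belongs to the 33 with the higher barrier; in SMD acetonitrile leaves this step's barrier about the same.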